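The cyclopropyl member: `C[N:7]1[C:1](=[O:8])[C:4](=O)[C:5](C2CC2)=[C:6]1C(F)(F)F>>C/[N:7]=[C:6](\C(F)(F)F)[C:5](C1CC1)=[C:4]=O.[C-:1]#[O+:8]`. The acetyl(methyl)amino member: `CC(=O)N(C)[C:5]1=[C:6](C(F)(F)F)[N:7](C)[C:1](=[O:8])[C:4]1=O>>CC(=O)N(C)[C:5](/[C:6](C(F)(F)F)=[N:7]/C)=[C:4]=O.[C-:1]#[O+:8]`.

One class holds both reactions shown: taken from left to right as drawn, either one is a loss of carbon monoxide from a pyrrole-2,3-dione to an imidoylketene.

Same in both members: the left-hand side is one molecule, a five-membered ring of N7, C1, C4, C5 and C6. N7 carries a methyl group, C6 a trifluoromethyl group, C1 the carbonyl oxygen O8, and C4 a second carbonyl oxygen. The right-hand side is two molecules: carbon monoxide, made of C1 and O8, and an open chain running N7, C6, C5, C4, with the ketene oxygen on C4.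

Gone, for both reactions: N7-C1 breaks and C1-C4 breaks, and the ring is gone with them. What the right-hand side has in their place sits between atoms already joined on the left. N7-C6 rises to a double bond, C4-C5 rises to a double bond, and C5-C6 drops to a single bond. C1-O8, drawn double on the left, is drawn triple on the right.

The one group that changes is the group on C5. In the cyclopropyl member it is a three-membered carbon ring, attached through one of its ring carbons. In the acetyl(methyl)amino member it is attached through a nitrogen that carries a methyl group and an acetyl group. Either way it sits on an atom whose bonds change: on the left on ring atom C5, on the right on chain atom C5, between C4 and C6. C4, next to it, is an end of the broken C1-C4 bond.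

The structures of reactants and products were optimised once, in the gas phase, and both media use them; a reaction energy is, for both members, the difference between the separate, relaxed molecules of the two sides, left-hand side subtracted from right-hand side; the four reaction energies are electronic energies, computed at B3LYP-D3(BJ)/def2-SVP; reaction energies are ranked with their signs, the more negative being the lower, and not ranked at 1.0 kcal/mol or less apart.

The cyclopropyl member's reaction energy in the gas phase amounts to 41.3 kcal/mol, the acetyl(methyl)amino member's to 39.7 kcal/mol; the two differ by 1.6 kcal/mol, with the acetyl(methyl)amino member the lower.

The reaction energies in a conductor-like polarizable continuum model of toluene are 42.5 kcal/mol (the cyclopropyl member) and 41.3 kcal/mol (the acetyl(methyl)amino member); the difference comes to 1.2 kcal/mol, and the lower value belongs to the acetyl(methyl)amino member.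

The difference, the acetyl(methyl)amino member's reaction energy less the cyclopropyl member's, is itself a reaction energy: that of a formal exchange, the acetyl(methyl)amino member's reaction run forwards and the cyclopropyl member's run backwards.

The shifts from the gas phase to the conductor-like model of toluene are +1.2 kcal/mol (the cyclopropyl member) and +1.6 kcal/mol (the acetyl(methyl)amino member); with its sign, the difference is -1.6 kcal/mol before and -1.2 kcal/mol after the change, 0.4 kcal/mol apart.

For 252 counted pairs from 158 reactions of the class, a pair's difference changes by a median of 0.4 kcal/mol, against 2.4 kcal/mol for a reaction energy alone, both as sizes; in eight pairs out of ten the change is 0.8 kcal/mol or less; a lower member can be named in the gas phase in 196 pairs: in the conductor-like model of toluene the same member is lower in 182, the other in none, and the call is too close in 14; the pairs counted for the class include this pair.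

On a further pair from this class, the difference in the gas phase is kept as the estimate in the conductor-like model of toluene, with 0.8 kcal/mol either way covering eight cases out of ten; the ranking is kept in 182 of 196 ranked pairs; single reaction energies are shifted at least twice as much, 2.4 kcal/mol against 0.4 kcal/mol in the median; the 0.8 kcal/mol reflects how the differences scatter, not how accurate the continuum model is.

This pair's own difference changes by 0.4 kcal/mol between the two settings, within the rule's 0.8 kcal/mol; in the gas phase as in the conductor-like model of toluene, the lower reaction energy belongs to the acetyl(methyl)amino member.

How often such an estimate holds was counted on some computed cases of the class; for further cases it may hold less often.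

The gas-phase reaction energies are better taken from ωB97M-V/def2-TZVP, which on the same geometries gives +30.2 kcal/mol for the cyclopropyl member and +30.1 kcal/mol for the acetyl(methyl)amino member. By those values the two reaction energies are too close to rank. In toluene, by the same solvent shifts as above, they become +31.4 kcal/mol for the cyclopropyl member and +31.7 kcal/mol for the acetyl(methyl)amino member, so there the two reaction energies are too close to rank.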